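Notes on a cycloaddition, mainly so I can recheck my sense of barriers and lengths later. What the forecaster could see: the structures, the bonds that change, the level, the medium and what was asked. What it could not see: any number from the calculation.

The step as drawn: `[CH2:6]=[N+:3]=[N-:1].CC(C)[C:4]#[CH:7]>>CC(C)[C:4]1=[CH:7][CH2:6][N:3]=[N:1]1`. The step drawn here, read from left to right, is a 1,3-dipolar cycloaddition of a diazo compound to an alkyne. Partner A is `[CH2:6]=[N+:3]=[N-:1]`, which bears N1, N3 and C6, and partner B is `[CH:7]#[C:4]C(C)C`, which bears C4 and C7.

Reading the drawing before anything else. On the left, C6, N3 and N1 form a three-atom chain with C6 and N1 at its ends. C4 and C7 are the two alkyne carbons; C4 bears the isopropyl group and C7 bears a hydrogen. On the right, a five-membered ring closes through C4, C7, C6, N3 and N1. C6-C7 and N1-C4 are the two new bonds. C6-N3 drops to a single bond. C7-C4 is drawn triple on the left and double in the ring.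

Now the forecast, kept to its reasoning. The forecaster reasoned that the step should be strongly exothermic. It concluded from this that the transition state should be early, with both forming bonds still long. The forecaster thought C6 nucleophilic and expected the main orbital interaction to run between C6 and C7. It argued that C7 should carry the larger coefficient and be the open end of the alkyne. It reasoned that the isopropyl group on C4 would push the nitrogen end away and lower the electrophilic demand at C4. The forecaster expected N1-C4 to stay noticeably longer than C6-C7. For the barrier, the forecaster judged that a plain alkyl group should do nothing to activate the alkyne electronically. It expected that group to add a little cost, with a barrier somewhat above that of the unsubstituted alkyne.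

Over to the calculation. The path has a single stage.

Start with the carbon-carbon contact. The optimised saddle point has C6-C7 at 2.24 Å at the transition state. The forecast of 2.20 Å for C6-C7 is 0.04 Å shorter than the calculated value and counts as a hit. For comparison, the closed ring has C6-C7 at 1.49 Å at the product end of the path.

Then the nitrogen-carbon contact. The same saddle point has N1-C4 at 2.38 Å at the transition state. The forecast of 2.45 Å for N1-C4 is 0.07 Å longer than the calculated value and counts as a hit. The closed ring has N1-C4 at 1.44 Å at the product end of the path.

Bond orders come next. By bond order is meant the Wiberg bond order in the IAO basis, by charge the IAO charge, at B3LYP-D3(BJ)/def2-SVP. Among the bonds already present in the partners, the saddle point has C6-N3 with a bond order of 1.33 at the transition state, C7-C4 with a bond order of 2.58 and N3-N1 with a bond order of 2.29. For the two forming bonds it has C6-C7 with a bond order of 0.31 and N1-C4 with a bond order of 0.23.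

How far have those two come along the path? C6-C7 has made 30% of its change in bond order, and N1-C4 has made 21% of its change in bond order. The two forming bonds have made 26% of their change in bond order on average. The blind forecast that the transition state would be early holds: the saddle point is early.

Energies now. Here the level is ωB97M-V/def2-TZVP//B3LYP-D3(BJ)/def2-SVP in the gas phase, energies are told in electronic energy and a barrier is measured from the separated molecules, save where something else is named. What does it cost to bend the two partners into their saddle-point shapes? For partner A the calculation has an electronic distortion energy of partner A of 16.5 kcal/mol at B3LYP-D3(BJ)/def2-SVP in the gas phase. The electronic distortion energy of partner B at B3LYP-D3(BJ)/def2-SVP in the gas phase, 8.6 kcal/mol, is smaller than that of partner A, 16.5 kcal/mol. On the other side of the ledger stands an electronic interaction energy of -11.6 kcal/mol between the two distorted partners at the transition state at B3LYP-D3(BJ)/def2-SVP in the gas phase.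

Frontier orbitals, for the record. The gap from the HOMO of partner B to the LUMO of partner A at B3LYP-D3(BJ)/def2-SVP, 5.9 eV, is smaller than the gap from the HOMO of partner A to the LUMO of partner B at B3LYP-D3(BJ)/def2-SVP, 7.2 eV.

And the charge passing between the partners. Partner A has given up 0.08 e of charge at the transition state, and partner B has taken up 0.08 e of charge at the transition state.

The step as a whole comes with a reaction energy that comes to -57.9 kcal/mol in electronic energy between the separate, relaxed molecules of the two sides at ωB97M-V/def2-TZVP//B3LYP-D3(BJ)/def2-SVP in the gas phase.

Last, the height of the saddle point itself. On the geometries optimised at B3LYP-D3(BJ)/def2-SVP, the saddle point's and those of the minima on both sides, the barrier in electronic energy above the separated molecules in the gas phase comes to 13.4 kcal/mol at B3LYP-D3(BJ)/def2-SVP, 11.7 kcal/mol at B3LYP-D3(BJ)/6-31G(d), 14.8 kcal/mol at M06-2X/6-31G(d), 17.3 kcal/mol at ωB97X-D/6-311+G(d,p) and 16.9 kcal/mol at ωB97M-V/def2-TZVP. The blind forecast of 16.0 kcal/mol for the barrier in electronic energy above the separated molecules at ωB97M-V/def2-TZVP//B3LYP-D3(BJ)/def2-SVP in the gas phase lies 0.9 kcal/mol under the calculated value and counts as a hit.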